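The reaction as drawn: `O=c1o[cH:3][c:1](C(F)(F)F)[cH:2][cH:7]1.c1coc([C:9]#[CH:8])c1>>O=C1O[C@H:3]2[C:1](C(F)(F)F)=[CH:2][C@@H:7]1[C:9](c1ccco1)=[CH:8]2`. The step drawn here, read from left to right, is a Diels-Alder reaction of a 2-pyrone with an alkyne. Start with what sits on and beside the atoms that react. The pyrone is a six-membered ring of five carbons and one oxygen, with a carbonyl group on the carbon next to the ring oxygen. C3 carries a hydrogen and is bonded to the ring oxygen. C7, at the other end of the four-carbon run C3, C1, C2, C7, carries a hydrogen and is bonded to the carbonyl carbon. Between them, C1 carries the trifluoromethyl group and C2 carries a hydrogen, so the carbon with that group is a direct neighbour of C3, with C2 between it and C7. The alkyne partner is a furan ring with an ethynyl group on the carbon next to the furan oxygen: C9 bears the furan ring, and C8 is the terminal carbon and bears a hydrogen. Two bonds form, each from an alkyne carbon to a pyrone carbon. C7-C9 joins the furan-bearing carbon to the carbon beside the carbonyl group, and C3-C8 joins the terminal carbon to the carbon beside the ring oxygen. Inside the pyrone, C1-C3 drops to a single bond, C7-C2 drops to a single bond, and C2-C1 rises to a double bond. C9-C8, a triple bond in the alkyne, stands as a double bond in the product. The product is a bridged bicyclic lactone: a new six-membered carbon ring runs through C3, C1, C2, C7, C9 and C8, and the ester link of the pyrone spans C3 and C7 across it. The trifluoromethyl group stands on one ring double bond, the furan ring on the other. Counted from the separated molecules: electronic energies, gas phase, geometries from B3LYP-D3(BJ)/def2-SVP throughout. Between B3LYP/def2-SVP and B3LYP-D3(BJ)/def2-SVP this step's barrier moves by -8.8 kcal/mol: from 22.5 kcal/mol to 13.7 kcal/mol. Among the 77 steps of its class computed alike the median move is -10.0 kcal/mol; between -11.0 kcal/mol and -8.9 kcal/mol lie eight of ten: this step lies over the upper end of that span. A next step of this class computed alike: its barrier at B3LYP/def2-SVP plus the class's median, give or take 1.1 kcal/mol, is what to expect at B3LYP-D3(BJ)/def2-SVP: it held in eight of ten or more of these steps. This step's own sum, 12.5 kcal/mol, misses its barrier at B3LYP-D3(BJ)/def2-SVP by 1.2 kcal/mol: more than the allowance; with nothing added the two barriers lie 8.8 kcal/mol apart; this step is one of the 77 steps counted. B3LYP-D3(BJ)/def2-SVP puts this step's barrier too low: on the same geometries ωB97M-V/def2-TZVP gives 23.7 kcal/mol.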